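Notes to self on the formate elimination `FC(F)(F)[CH2:4][CH2:5][O:7][CH:6]=[O:3]>>[OH:3][CH:6]=[O:7].FC(F)(F)[CH:4]=[CH2:5]`. Start from the drawing of `FC(F)(F)[CH2:4][CH2:5][O:7][CH:6]=[O:3]`. C4 carries the trifluoromethyl group and the hydrogen H4. C5 is the methylene next to it and is bonded to the ester oxygen O7. C6 is the formyl carbon, and O3 is its carbonyl oxygen. To reach `[O:7]=[CH:6][OH:3]` and `[CH2:5]=[CH:4]C(F)(F)F`, H4-O3 forms, while H4-C4 breaks and C5-O7 breaks. C4-C5 and C6-O7 rise to double bonds, and C6-O3 drops to a single bond. The reacting atoms form a ring of six atoms at the transition state.

What would one expect before seeing any energy? The forecaster reasoned that thermal ester eliminations of this kind are slow. It reasoned that the trifluoromethyl group should make H4 more acidic, which should help the hydrogen transfer. The forecaster thought that the carbon-oxygen cleavage would run ahead of the hydrogen transfer, so that positive character on C5 would matter most. It reasoned that the trifluoromethyl group one atom away would make this positive character harder to build, so the forecaster expected a climb above that of a plain alkyl formate. For the reaction energy, the forecaster argued that the trade of bonds would be close to neutral and slightly uphill. It thought the trifluoromethyl group would mildly destabilise the alkene.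

Convention for everything below: barriers are counted from the reactant at its lowest located minimum; unless something else is named they are given in electronic energy, in the gas phase, at ωB97M-V/def2-TZVP//B3LYP-D3(BJ)/def2-SVP. The saddle point then sits at a barrier of 50.8 kcal/mol in electronic energy above the reactant at its lowest located minimum at ωB97M-V/def2-TZVP//B3LYP-D3(BJ)/def2-SVP in the gas phase. On that height: the blind forecast of 45.0 kcal/mol for the barrier in electronic energy above the reactant at its lowest located minimum at ωB97M-V/def2-TZVP//B3LYP-D3(BJ)/def2-SVP in the gas phase was 5.8 kcal/mol too low. The two sides of the equation are separated by a reaction energy in electronic energy between the separate, relaxed molecules of the two sides at ωB97M-V/def2-TZVP//B3LYP-D3(BJ)/def2-SVP in the gas phase that comes to 19.7 kcal/mol. The blind forecast of 10.0 kcal/mol for the reaction energy in electronic energy between the separate, relaxed molecules of the two sides at ωB97M-V/def2-TZVP//B3LYP-D3(BJ)/def2-SVP in the gas phase was 9.7 kcal/mol too low.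

Now the same saddle point in other kinds of energy. With the vibrational ground state included, going from electronic energy to electronic energy with zero-point energy at B3LYP-D3(BJ)/def2-SVP in the gas phase lowers the barrier, counted from the reactant at its lowest located minimum, by 4.8 kcal/mol. The enthalpy of activation is the enthalpy difference between transition state and reactant, meaning the electronic energy plus zero-point and thermal terms. The calculation finds a barrier of 46.1 kcal/mol in enthalpy above the reactant at its lowest located minimum at ωB97M-V/def2-TZVP//B3LYP-D3(BJ)/def2-SVP in the gas phase. Next in line is a barrier of 45.8 kcal/mol in free energy (harmonic, 1 atm) above the reactant at its lowest located minimum at ωB97M-V/def2-TZVP//B3LYP-D3(BJ)/def2-SVP in the gas phase. Treating the low modes differently and changing the standard state leads to a barrier of 45.9 kcal/mol in free energy (low modes after Grimme, 1 M) above the reactant at its lowest located minimum at ωB97M-V/def2-TZVP//B3LYP-D3(BJ)/def2-SVP in the gas phase.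

Then the starting point of the count. Counting from the other available zero yields a barrier of 50.8 kcal/mol in electronic energy above the minimum at the reactant end of the path at ωB97M-V/def2-TZVP//B3LYP-D3(BJ)/def2-SVP in the gas phase.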